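The bonds that have to change are labelled in `O=[C:6]=[CH:3]F.COC[CH:9]=[O:4]>>COC[C@H:9]1[C@@H:3](F)[C:6](=O)[O:4]1`: C3-C9 forms, C6-O4 forms, C3-C6 drops to a single bond and C9-O4 drops to a single bond. The step drawn here, read from left to right, is a [2+2] cycloaddition of a ketene with a carbonyl compound to a beta-lactone.

The ketene partner is fluoroketene, `O=[C:6]=[CH:3]F`. It brings C3 and C6 to the reaction. C6 is bonded to two atoms, C3 and the outer oxygen, with a double bond to each, and it bears no hydrogen. C3 carries one fluorine and one hydrogen, and both of these substituents stay on C3 through the step.

The carbonyl partner is methoxyacetaldehyde, `COC[CH:9]=[O:4]`. It brings C9 and O4, the carbon and the oxygen of its aldehyde group. O4 has no other neighbour. C9 carries one hydrogen and a methoxymethyl group. The neighbour of C9 in that group is a methylene carbon, and this methylene carbon bears the ether oxygen with its methyl group. The ether oxygen therefore stands two bonds away from C9.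

The new bonds pair the atoms of the two molecules crosswise. C3, the carbon with the fluorine, is joined to C9, the carbon with the methoxymethyl group, and this new bond links carbon to carbon. C6 is joined to O4, and this new bond links carbon to oxygen.

The product, `COC[C@@H:9]1[O:4][C:6](=O)[C@@H:3]1F`, has a four-membered ring of three carbons and one oxygen. Going round it, C9 is bonded to C3, C3 to C6, C6 to O4, and O4 back to C9. In the product C6 is the carbonyl carbon of the lactone, still doubly bonded to the outer oxygen, and O4 is the ring oxygen. The fluorine and the methoxymethyl group are the two substituents on the ring other than hydrogen and that outer oxygen: the fluorine stands on C3 and the methoxymethyl group on C9. The methylene carbon, the ether oxygen and the methyl group come through the step as drawn in the aldehyde. C3 and C9 each keep one hydrogen, and both are drawn as stereocentres in the product.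

Energies are electronic, at B3LYP-D3(BJ)/def2-SVP in the gas phase, counted from the complex of the two partners; how far a bond has come means the share made of its change in Wiberg bond order between the path's two ends. 13.4 kcal/mol is the barrier, -39.6 kcal/mol the reaction energy. At the saddle point C3-C9 measures 2.33 Å (bond order 0.24) and C6-O4 measures 1.89 Å (bond order 0.34). There the two forming bonds have come 29% of their way on the mean; in its class, 342 steps computed alike, the median is 34% and eight of ten lie between 29% and 41%: this step lies at the lower edge of that span, within a point of its end. Halved at the median of their reaction energies, -30.7 kcal/mol, these steps show a median of 32% at the saddle points of the more downhill half and of 36% in the other half: 4 points apart, the more downhill half the less far along, but step by step the tie is weak (a correlation of +0.33 between reaction energy and progress; under +0.50): in this class the two halves do not part clearly; this step is of the more downhill half. Three classes computed alike, in the order of their median reaction energies, each with that median and with the median of how far the bonds have come at its saddle points: 45 steps of the kind an addition of a singlet carbene to an alkyne (a cyclopropene forms): -66.8 kcal/mol, 26%; this step's own class, 342 steps: -30.7 kcal/mol, 34%; 508 steps of the kind a [1,5]-sigmatropic hydrogen shift: -3.4 kcal/mol, 49%. On a next step of this step's class allow for 7 points to either side of the class's median: eight of ten or more of its steps lie within that.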